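We begin with the ring of five atoms in which the bonds change, and we write the whole step on the board: `COC(=O)[C:3](C(=O)OC)=[N+:1]=[N-:2].c1cc([C:9]#[CH:5])ccn1>>COC(=O)[C:3]1(C(=O)OC)[N:1]=[N:2][C:9](c2ccncc2)=[CH:5]1`. Going round that ring, we meet C3, N1, N2, C9 and C5. The step drawn here, read from left to right, is a 1,3-dipolar cycloaddition of a diazo compound to an alkyne.

Let us read the drawing. C3 carries the two ester groups and the nitrogen pair N1 and N2. In the partner, C9 and C5 share the triple bond, C9 carries the pyridine ring and C5 carries a hydrogen. Two new bonds close the ring, C3-C5 and N2-C9. On the right, C3-N1 drops to a single bond, and C5-C9 is drawn as a double bond.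

So what do we ask? How high is the saddle point between these two ends? When we say "the barrier", which energy do we mean, and from which zero? Does the number move when we change the kind of energy or the level?

We need a convention for the board: what follows is electronic energy at ωB97M-V/def2-TZVP on geometries from B3LYP-D3(BJ)/def2-SVP in the gas phase, with each barrier counted from the separated molecules, wherever nothing else is named. Our starting point is a barrier of 19.8 kcal/mol above the separated molecules, in electronic energy at ωB97M-V/def2-TZVP//B3LYP-D3(BJ)/def2-SVP in the gas phase.

Now we walk through the kinds of energy. With zero-point energy included, we write a barrier of 20.1 kcal/mol above the separated molecules, in electronic energy with zero-point energy at ωB97M-V/def2-TZVP//B3LYP-D3(BJ)/def2-SVP in the gas phase. The matching shift is on the board too: the barrier, counted from the separated molecules, moves by 0.3 kcal/mol when electronic energy with zero-point energy takes the place of electronic energy at B3LYP-D3(BJ)/def2-SVP in the gas phase: the two values count as about the same.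

The enthalpy of activation is the enthalpy of the saddle point minus that of the separated molecules, the heat taken up in reaching it at constant pressure. The calculation gives a barrier of 19.9 kcal/mol above the separated molecules, in enthalpy at ωB97M-V/def2-TZVP//B3LYP-D3(BJ)/def2-SVP in the gas phase. Here again we note the shift: the barrier, counted from the separated molecules, moves by 0.1 kcal/mol when enthalpy takes the place of electronic energy at B3LYP-D3(BJ)/def2-SVP in the gas phase: the two values count as about the same.

Free energy comes next, and we write a barrier of 31.3 kcal/mol above the separated molecules, in free energy (harmonic, 1 atm) at ωB97M-V/def2-TZVP//B3LYP-D3(BJ)/def2-SVP in the gas phase. Beside it goes its shift: the barrier, counted from the separated molecules, rises by 11.5 kcal/mol when free energy (harmonic, 1 atm) takes the place of electronic energy at B3LYP-D3(BJ)/def2-SVP in the gas phase.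

Let us now treat the low modes differently. This gives a barrier of 33.0 kcal/mol above the separated molecules, in free energy (low modes after Grimme, 1 atm) at ωB97M-V/def2-TZVP//B3LYP-D3(BJ)/def2-SVP in the gas phase. In the shift column, the barrier, counted from the separated molecules, rises by 13.2 kcal/mol when free energy (low modes after Grimme, 1 atm) takes the place of electronic energy at B3LYP-D3(BJ)/def2-SVP in the gas phase.

The standard state is our next change. The harmonic treatment then has a barrier of 29.4 kcal/mol above the separated molecules, in free energy (harmonic, 1 M) at ωB97M-V/def2-TZVP//B3LYP-D3(BJ)/def2-SVP in the gas phase. Its shift goes alongside: the barrier, counted from the separated molecules, rises by 9.6 kcal/mol when free energy (harmonic, 1 M) takes the place of electronic energy at B3LYP-D3(BJ)/def2-SVP in the gas phase. The treatment of low modes after Grimme has a barrier of 31.1 kcal/mol above the separated molecules, in free energy (low modes after Grimme, 1 M) at ωB97M-V/def2-TZVP//B3LYP-D3(BJ)/def2-SVP in the gas phase. We close this column with its shift: the barrier, counted from the separated molecules, rises by 11.3 kcal/mol when free energy (low modes after Grimme, 1 M) takes the place of electronic energy at B3LYP-D3(BJ)/def2-SVP in the gas phase.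

Now we keep the geometries and change the level. Side by side, the barrier in electronic energy above the separated molecules in the gas phase, always with the saddle point and the minima on both sides as optimised at B3LYP-D3(BJ)/def2-SVP, comes to 16.5 kcal/mol at B3LYP-D3(BJ)/def2-SVP, 22.4 kcal/mol at B3LYP/6-31G(d), 15.4 kcal/mol at PBE0-D3(BJ)/def2-SVP, 19.5 kcal/mol at ωB97X-D/def2-SVP and 19.8 kcal/mol at ωB97M-V/def2-TZVP.

Let us take the levels one at a time. For the first, set against B3LYP-D3(BJ)/def2-SVP, B3LYP/6-31G(d)//B3LYP-D3(BJ)/def2-SVP raises the barrier, counted from the separated molecules, by 5.9 kcal/mol; both barriers are in electronic energy in the gas phase. For the second, set against B3LYP-D3(BJ)/def2-SVP, PBE0-D3(BJ)/def2-SVP//B3LYP-D3(BJ)/def2-SVP lowers the barrier, counted from the separated molecules, by 1.1 kcal/mol; both barriers are in electronic energy in the gas phase. For the third, set against B3LYP-D3(BJ)/def2-SVP, ωB97X-D/def2-SVP//B3LYP-D3(BJ)/def2-SVP raises the barrier, counted from the separated molecules, by 3.0 kcal/mol; both barriers are in electronic energy in the gas phase.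

Where does the step lead? The step has a reaction energy that comes to -30.7 kcal/mol between the minima at the two ends of the path, in electronic energy at B3LYP-D3(BJ)/def2-SVP in the gas phase. The path gives a reaction energy that comes to -34.7 kcal/mol between the minima at the two ends of the path, in electronic energy at ωB97M-V/def2-TZVP//B3LYP-D3(BJ)/def2-SVP in the gas phase.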